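`N#Cc1ccc([N:1]=[N+:5]=[N-:6])cc1.O=C[CH:7]=[CH2:3]`

The azide chain runs N1, N5, N6, and N1 alone carries a substituent, a benzene ring that bears a cyano group at the position opposite N1. N5, the middle nitrogen, carries the formal positive charge; N6, at the other end of the chain, carries the formal negative charge and has no substituent. In the alkene partner C3 and C7 are joined by the double bond: C3 is a methylene end with hydrogens alone, while C7 carries one hydrogen and the carbonyl group of an aldehyde. The reaction as drawn is `N#Cc1ccc([N:1]=[N+:5]=[N-:6])cc1.O=C[CH:7]=[CH2:3]>>N#Cc1ccc([N:1]2[N:5]=[N:6][C@@H:7](C=O)[CH2:3]2)cc1`.

As drawn, from left to right, this step is a 1,3-dipolar cycloaddition of an azide to an alkene.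

In the product N1 is bonded to C3 and N6 to C7, so two bonds form, N1-C3 and N6-C7, and a ring closes that holds N1, N5, N6, C7 and C3. In the same step N1-N5 drops to a single bond and C3-C7 drops to a single bond. The carbonyl group stays on C7, and the aryl ring with its cyano group stays on N1. In the calculation the reacting atoms at the transition state form a ring of five atoms, and the shape is s-cis: the oxygen of the non-reacting carbonyl group on C7 stands on the same side of its bond to C7 as the double bond C3-C7.

What the drawing leaves open is where the transition state lies, how high the barrier is and how far the two new bonds have come at that point. Unless the sentence names something else, read every energy as electronic energy at B3LYP-D3(BJ)/def2-SVP in the gas phase and every barrier as measured from the complex of the two partners. The bond orders are of Wiberg's kind, in the IAO basis and the charges are IAO charges. The path has a single stage.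

Where on this path does the transition state lie? The transition state is reached at 46% of the stretch of the path in which the bonds change. The atoms to look at there are N1 and C3, and N6 and C7: once 46% of the stretch of the path in which the bonds change lies behind, the electronic energy at B3LYP-D3(BJ)/def2-SVP in the gas phase has come to 16.8 kcal/mol above the complex of the two partners; N1-C3 measures 2.06 Å (bond order 0.38), N6-C7 measures 2.25 Å (0.30).

How high is the barrier? The calculation gives a 16.8 kcal/mol barrier at B3LYP-D3(BJ)/def2-SVP in the gas phase, in electronic energy, above the complex of the two partners, and beside it stands a 20.5 kcal/mol barrier at ωB97M-V/def2-TZVP//B3LYP-D3(BJ)/def2-SVP in the gas phase, in electronic energy, above the complex of the two partners.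

Is this transition state early or late? Early or late is judged here by the bond orders: on average the two forming bonds have come 35% of their way at the transition state (early under 40%, late over 60%), which makes it early; the place on the way, in per cent of the stretch, is a second measure.

Subsequently N1-C3 and N6-C7 are again the bonds to look at: once 75% of the stretch of the path in which the bonds change lies behind, the electronic energy at B3LYP-D3(BJ)/def2-SVP in the gas phase has come to 4.4 kcal/mol above the complex of the two partners; N1-C3 measures 1.70 Å (bond order 0.78), N6-C7 measures 1.92 Å (0.67).

In the calculation, from the point at 75% of that stretch the energy has 24.6 kcal/mol yet to fall to the minimum at the product end of the path. Overall, the step has a reaction energy of -20.2 kcal/mol at B3LYP-D3(BJ)/def2-SVP in the gas phase, in electronic energy, between the minima at the two ends of the path.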